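In `C[C:2](=[O:4])[N-:9][N+:3]#[C:5]c1ccoc1>>C[c:2]1[o:4][c:5](-c2ccoc2)[n:3][n:9]1`, C2 bears a methyl group and C5 bears a furan ring. The step drawn here, read from left to right, is a ring closure of an N-acyl nitrile imine to a 1,3,4-oxadiazole.

What does the starting molecule look like along its open chain? Five labelled atoms run in the sequence O4, C2, N9, N3, C5. C2 has a double bond to O4 and a single bond to N9. N9 carries a formal negative charge and has a single bond to N3. N3 carries a formal positive charge and has a triple bond to C5.

What is attached to that chain? The methyl group is the only other substituent on C2. The furan ring is joined to C5 through a ring carbon that has no bond to the ring oxygen. No bond within the furan ring stands among those that change.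

Which atoms become newly bonded? O4 and C5, the two ends of the chain. C5-O4 forms, and this closes a five-membered ring of C2, O4, C5, N3 and N9. No bond breaks in the step as drawn.

What becomes of the bonds already present? C2-O4 drops to a single bond. N9-C2 rises to a double bond. C5-N3 drops to a double bond. The two nitrogen atoms stay bonded to each other.

What is new in `C[c:2]1[n:9][n:3][c:5](-c2ccoc2)[o:4]1`? The ring is new, with O4 now between C2 and C5, the methyl group still on C2, the furan ring still on C5, and no formal charge on N9 or N3.

B3LYP-D3(BJ)/def2-SVP, gas phase, for energies, geometries and harmonic frequencies alike; in this class one molecule passes through the saddle point, and both barriers count from the reactant at its lowest located minimum. The energy that vibrations keep at absolute zero, the zero-point energy, differs between starting point and saddle point: that difference is added. In electronic energy 6.3 kcal/mol, with zero-point energy 5.9 kcal/mol: this reaction's correction comes to -0.4 kcal/mol. Over 97 counted reactions of the class: a median of -0.4 kcal/mol, -0.5 kcal/mol to -0.3 kcal/mol for four in five. For a further reaction of the class: its electronic barrier less 0.4 kcal/mol, margin 0.1 kcal/mol: enough in at least four of five counted reactions. For this reaction the median correction gives 5.9 kcal/mol, the computed barrier 5.9 kcal/mol: a gap of 0.0 kcal/mol, inside the margin.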